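Question: how does `C#C` insert into the ring of `O=C1NNC1=O` to give `O=c1cc[nH][nH]c1=O`, where on the path does the transition state lie, and how high is the barrier?

Start with the structures as drawn. The partner `O=C1N[NH:3][C:2]1=O` is a ring of four atoms: two neighbouring nitrogen atoms, each bearing a hydrogen, and two neighbouring carbonyl carbons. N3 is one of the nitrogen atoms. It is bonded to the other nitrogen and to C2. C2 is a carbonyl carbon, with its oxygen outside the ring and the second carbonyl carbon next to it. The other partner, `[CH:4]#[CH:1]`, has only C1 and C4, joined by a triple bond, each with one hydrogen. In the product `O=c1[nH][nH:3][cH:1][cH:4][c:2]1=O` these two carbons stand between N3 and C2, so the ring as drawn now counts six atoms. Two new bonds are needed. C2-C4 forms and N3-C1 forms. The ring bond N3-C2 breaks. The four reacting atoms form a ring of four atoms at the transition state.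

What would one expect from the structures alone? The forecaster reasoned that the carbonyl group at C2 would share poorly in the lone pair of the neighbouring nitrogen inside so small a ring, so that C2 should be an electrophilic centre. The forecaster thought that the pi electrons of the alkyne could act as the nucleophile toward this carbon. It therefore expected C2-C4 to change before N3-C1, with the nitrogen expected to close onto C1 only once the small ring had opened. The forecaster pictured a path that would run in two stages over one saddle point. The forecaster argued that the alkyne carries no activating group and that inserting a pi bond into a sigma bond should be costly, and its estimate of the barrier was made accordingly. The forecaster judged that the release of energy should keep the transition state from lying late, and it expected a central one.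

Now follow the path. Two conventions are set down beforehand: charges are IAO charges and bond orders are Wiberg bond orders in the IAO basis, and energies are given in electronic energy at B3LYP-D3(BJ)/def2-SVP in the gas phase, unless something else is named, and a barrier is counted from the complex of the two partners.

The place to look at is the top of the climb, at the three changing bonds around N3 and C2: 24% into the stretch of the path in which the bonds change, the electronic energy at B3LYP-D3(BJ)/def2-SVP in the gas phase stands at 37.1 kcal/mol above the complex of the two partners; C2-C4 is 2.14 Å long (bond order 0.29), N3-C1 is 2.01 Å long (0.36), N3-C2 is 1.67 Å long (0.68). As to its location, the transition state lies at 24% of the stretch of the path in which the bonds change. On that matter of position, the blind forecast that the transition state would be central does not hold: judged by how far the bond changes have come, the transition state is early.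

The climb itself is a barrier in electronic energy above the complex of the two partners at B3LYP-D3(BJ)/def2-SVP in the gas phase that comes to 37.1 kcal/mol. Beside it stands a barrier in electronic energy above the complex of the two partners at ωB97M-V/def2-TZVP//B3LYP-D3(BJ)/def2-SVP in the gas phase that comes to 43.2 kcal/mol. The blind forecast of 40.0 kcal/mol for the barrier in electronic energy above the complex of the two partners at B3LYP-D3(BJ)/def2-SVP in the gas phase came out 2.9 kcal/mol too high.

Do the bonds change one by one? In the calculation, along the path N3-C1 and N3-C2 change together, and along the path N3-C2 and C2-C4 change together. Concerning the number of stages, the blind forecast that the path would run in two stages does not hold: along the path the bonds change in one stage. For the sequence of the two new bonds, the forecast that C2-C4 would change before N3-C1 along the path has the numbers leaning against it: at the transition state they put N3-C1 slightly ahead, though not by enough on every measure for a firm call.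

What remains is the product end, where the six-membered ring can be checked bond by bond: 99% into the stretch of the path in which the bonds change, the electronic energy at B3LYP-D3(BJ)/def2-SVP in the gas phase stands at 50.1 kcal/mol below the complex of the two partners; C2-C4 is 1.48 Å long (bond order 1.02), N3-C1 is 1.39 Å long (1.14), N3-C2 is 2.65 Å long (0.01).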